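Which groups sit on the reacting atoms in `C[N:5]=[CH2:6].[H]/N=[C:2](/C)[NH2:4]>>[H]/N=[C:2](/C)[N:5](C)[CH2:6][NH2:4]`? The imine `[CH2:6]=[N:5]C` has a methyl group on N5, and N5 is doubly bonded to C6, a methylene end with two hydrogens. The amidine `[H]/N=[C:2](/C)[NH2:4]` has its central carbon at C2, which carries a methyl group, a double bond to an unlabelled nitrogen with one hydrogen, and a single bond to N4, an amino nitrogen with two hydrogens. Neither molecule has a ring or a formal charge as drawn.

What is called its class here: steps of two public data sets, computed anew, whose bonds form, break and change in order between the same elements and in the same pattern as this one's.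

Which bonds change, and between which atoms? Two bonds form: C6-N4 joins the methylene end of the imine to the amino nitrogen of the amidine, and N5-C2 joins the imine nitrogen to the central carbon. One bond breaks: C2-N4, the single bond that held the amino nitrogen on the central carbon. C6-N5 drops to a single bond.

What becomes of the other groups? Every hydrogen stays on the atom that bears it as drawn, and both methyl groups stay on their atoms. The double bond from C2 to the unlabelled nitrogen stands on both sides of the arrow.

What shape do the reacting atoms take at the saddle point? They form a ring of four atoms, C2, N4, C6 and N5, whose sides are the four bonds named above.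

What is new in the product? `[H]/N=[C:2](/C)[N:5](C)[CH2:6][NH2:4]` is an open chain. N5 now bears its methyl group, C2 and C6 through three single bonds. C6 is a methylene between N5 and N4, and N4 is an amino group on C6.

Barriers from the separated molecules, in electronic energy, in the gas phase, on geometries optimised at B3LYP-D3(BJ)/def2-SVP.

This step's barrier is 51.2 kcal/mol at M06-2X/def2-TZVP and 51.2 kcal/mol at ωB97M-V/def2-TZVP: it moves by 0.0 kcal/mol. Over 106 steps of the class, computed alike, that change has a median of -0.8 kcal/mol; its middle eight tenths run from -1.7 kcal/mol to 0.0 kcal/mol: this step lies at the upper edge of that span. In eight of ten or more of these steps the class's median, added to the barrier at M06-2X/def2-TZVP, gave the barrier at ωB97M-V/def2-TZVP to within 0.9 kcal/mol: on a next step of the class computed alike allow for that much. On this step itself 51.2 kcal/mol with the median added gives 50.4 kcal/mol, 0.8 kcal/mol from the 51.2 kcal/mol at ωB97M-V/def2-TZVP: within that allowance; with nothing added the two barriers lie 0.0 kcal/mol apart; this step is itself among the 106 steps counted.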